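`[CH2:8]=[O+:5][O-:2].c1cc([CH:6]=[CH2:3])cs1>>c1cc([CH:6]2[CH2:8][O:5][O:2][CH2:3]2)cs1`

`[CH2:8]=[O+:5][O-:2].c1csc([CH:6]=[CH2:3])c1>>c1csc([CH:6]2[CH2:8][O:5][O:2][CH2:3]2)c1`

One class holds both reactions shown: taken from left to right as drawn, either one is a 1,3-dipolar cycloaddition of a carbonyl oxide to an alkene.

The single change between the two structures is the point of attachment of the thienyl group: in the 3-thienyl member, C6 is bonded to a ring carbon separated from sulfur by one other ring carbon, and in the 2-thienyl member, to a ring carbon bonded directly to sulfur. The left-hand side of each reaction holds two separate molecules. One is the carbonyl oxide, common to both members, in which C8 is doubly bonded to O5, O5 is singly bonded to O2, and O5 and O2 carry positive and negative formal charges. The other is the alkene, in which C6 is doubly bonded to C3. The right-hand side holds one molecule, with a five-membered ring of C6, C8, O5, O2 and C3. Two bonds form, C8-C6 and O2-C3. C8-O5 and C6-C3 each drop to a single bond, and the formal charges on O5 and O2 are gone. On both sides and in both members, the thienyl group sits on C6, an atom whose bonds change; on the right-hand side, C6 is a member of the new ring.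

A difference of 1.0 kcal/mol or less is too close to call; above that, the lower reaction energy is the more negative or less positive one; neither the kind of energy nor the medium changes: each number is an electronic reaction energy in the gas phase; structures are not part of the comparison: reactants and products are those optimised at B3LYP-D3(BJ)/def2-SVP for both levels; a reaction energy is, for both members, the difference between the separate, relaxed molecules of the two sides, left-hand side subtracted from right-hand side.

At B3LYP-D3(BJ)/def2-SVP the reaction energy of the 3-thienyl member is -64.3 kcal/mol and that of the 2-thienyl member -63.0 kcal/mol, so that the 3-thienyl member lies 1.3 kcal/mol lower.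

The reaction energies at ωB97M-V/def2-TZVP are -68.6 kcal/mol (the 3-thienyl member) and -67.7 kcal/mol (the 2-thienyl member), 0.9 kcal/mol from each other: no lower member is named.

The difference, the 2-thienyl member's reaction energy less the 3-thienyl member's, is itself a reaction energy: that of a formal exchange, the 2-thienyl member's reaction run forwards and the 3-thienyl member's run backwards.

The step from B3LYP-D3(BJ)/def2-SVP to ωB97M-V/def2-TZVP changes the reaction energy of the 3-thienyl member by -4.3 kcal/mol and that of the 2-thienyl member by -4.7 kcal/mol; the difference was +1.3 kcal/mol and becomes +0.9 kcal/mol: a change of 0.4 kcal/mol.

In this class, where 196 pairs of 175 reactions are counted, a reaction energy shifts by 4.2 kcal/mol in the median, a difference by 0.9 kcal/mol (sizes only); eight in ten differences change by 1.5 kcal/mol at most; ranking is possible at B3LYP-D3(BJ)/def2-SVP for 136 pairs: at ωB97M-V/def2-TZVP the ranking comes out the same in 116, opposite in none, too close to call in 20; the pairs counted for the class include this pair.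

In the case of one more pair from this class, the difference at B3LYP-D3(BJ)/def2-SVP is kept as the estimate at ωB97M-V/def2-TZVP, with 1.5 kcal/mol either way covering eight cases out of ten; of the 136 ranked pairs the ranking survives in 116; single reaction energies are shifted at least twice as much, 4.2 kcal/mol against 0.9 kcal/mol in the median; the 1.5 kcal/mol reflects how the differences scatter, not how accurate either level is.

This pair: a change of 0.4 kcal/mol in the difference, within the 1.5 kcal/mol that covers eight pairs in ten; the 3-thienyl member lies lower at B3LYP-D3(BJ)/def2-SVP, while at ωB97M-V/def2-TZVP no lower member can be named.

How often such an estimate holds was counted on some computed cases of the class; for further cases it may hold less often.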